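Start with the drawing, and with what sits on the atoms that react: `CC[N:5]=[N+:2]=[N-:9].C[C:7](C)=[CH:6][N+](=O)[O-]>>CC[N:5]1[N:2]=[N:9][C@H:6]([N+](=O)[O-])[C:7]1(C)C`. As drawn, from left to right, this step is a 1,3-dipolar cycloaddition of an azide to an alkene. What is the azide here? It is a chain of three nitrogens, N5, N2 and N9, with an ethyl group on N5, a formal plus charge on N2 and a formal minus charge on N9. And its partner? You have an alkene whose double bond joins C7 and C6. C7 carries two methyl groups, while C6 carries one hydrogen and a nitro group. What stands on the right? You see a single molecule, a five-membered ring of three nitrogens and two carbons. Which bonds are new on the product side? N5-C7 forms, joining the nitrogen that bears the ethyl group to the carbon that bears the two methyl groups. N9-C6 forms, joining the end nitrogen, which has no substituent, to the carbon that bears the nitro group. Which bonds are gone? You will find none that breaks in the drawing, but C7-C6 and N5-N2 each drop to a single bond. N2 and N9 carry no formal charge in the product. C6 is now a stereocentre, drawn with one definite configuration. One set of geometries, optimised at B3LYP-D3(BJ)/def2-SVP, serves both levels; by reaction energy is meant the difference between the separate, relaxed molecules of the two sides; electronic energies in the gas phase are used throughout. This step's reaction energy reads -16.6 kcal/mol at B3LYP/def2-SVP and -25.4 kcal/mol at B3LYP-D3(BJ)/def2-SVP; the shift is -8.8 kcal/mol. Among the 636 steps counted for this class, the median shift is -7.5 kcal/mol, with eight of ten between -9.2 kcal/mol and -6.0 kcal/mol; this step, one of those counted, lies inside that span. For a further step in this class, the reaction energy at B3LYP-D3(BJ)/def2-SVP is estimated as the one at B3LYP/def2-SVP less 7.5 kcal/mol, allowing 1.7 kcal/mol, that span's farthest reach from its median; the margin tells how well the one level can stand in for the other in this class, not how accurate either is. For this step the rule yields -16.6 kcal/mol less 7.5 kcal/mol, that is -24.1 kcal/mol; the calculation at B3LYP-D3(BJ)/def2-SVP has -25.4 kcal/mol; the difference, 1.3 kcal/mol, is inside the margin.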